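On seeing `c1ccc(-[c:6]2[cH:4][cH:7]o[cH:2]2)cc1.FC(F)[CH:8]=[O:9]>>FC(F)[C@H:8]1[C@@H:7]2O[C@@H:2]([C:6](c3ccccc3)=[CH:4]2)[O:9]1`, the first thought would be that the ring with the phenyl group on C6 should give electrons and that the aldehyde with its two fluorines should take them. As drawn, from left to right, this step is a hetero-Diels-Alder reaction of a diene with a heterodienophile. Partner A is `c1ccc(-[c:6]2[cH:4][cH:7]o[cH:2]2)cc1`, which bears C2, C4, C6 and C7, and partner B is `[O:9]=[CH:8]C(F)F`, which bears C8 and O9. As drawn, two bonds form, C7-C8 and C2-O9, and the ring oxygen then bridges C2 and C7 in the product. C8-O9, C2-C6 and C4-C7 drop to single bonds, and C4-C6 rises to a double bond.

The forecaster reasoned that the fluorines would make C8 strongly electrophilic and that C7 would attack it as the nucleophilic end, probably a mistaken ranking, since the phenyl group on C6 should make C2 the more nucleophilic end. It expected C7-C8 to be the tighter contact at the transition state. The forecaster expected C2-O9 to be considerably longer, since O9 would act as the donor end of the carbonyl and C2 would carry the positive charge as it builds up. The forecaster concluded that one bond nearing completion and the other still stretched would place the transition state centrally, midway along the path. The forecaster argued that the ring would be a reluctant diene because it would have to surrender its ring stabilisation. It reasoned that turning a strong carbon-oxygen double bond into single bonds would add a further cost, and that the activation by the fluorines should leave that cost in place.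

The calculation starts with the geometry of the saddle point. The optimised structure has C7-C8 measuring 1.86 Å at the transition state. The forecast of 2.05 Å for C7-C8 is 0.19 Å longer than the calculated value. The path ends with C7-C8 measuring 1.57 Å at the product end of the path. On the oxygen side the structure has C2-O9 measuring 2.03 Å at the transition state. The forecast of 2.45 Å for C2-O9 is 0.42 Å longer than the calculated value. Next comes C2-O9 measuring 1.45 Å at the product end of the path.

The charges are IAO charges and the bond orders are of Wiberg's kind, in the IAO basis, at B3LYP-D3(BJ)/def2-SVP. How far have the new bonds come? The computed structure shows a C7-C8 bond order of 0.59 at the transition state and a C2-O9 bond order of 0.35. C7-C8 has made 63% of its change in bond order, and C2-O9 has made 40% of its change in bond order. On average the two forming bonds stand at 51% of their change in bond order, and the computed structure has a synchronicity of 0.77 at the transition state. As to the position of the saddle point on the path, the blind forecast that the transition state would be central holds: this is a central transition state. Along the path the bonds change in one stage. Within the ring of partner A the calculation has a C4-C6 bond order of 1.54 at the transition state, a C7-C4 bond order of 1.20 and a C6-C2 bond order of 1.21. The carbonyl of partner B stands at a C8-O9 bond order of 1.35.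

Among the frontier orbitals of the separated partners, the gap from the HOMO of partner A to the LUMO of partner B at B3LYP-D3(BJ)/def2-SVP, 4.1 eV, is smaller than the gap from the HOMO of partner B to the LUMO of partner A at B3LYP-D3(BJ)/def2-SVP, 7.1 eV. Between the partners at the saddle point, partner A has given up 0.33 e of charge at the transition state, and partner B has taken up 0.33 e of charge at the transition state.

The energies remain. The setting, unless another is named: enthalpy, ωB97M-V/def2-TZVP//B3LYP-D3(BJ)/def2-SVP, the gas phase, with a barrier measured from the separated molecules. The step as a whole has a -3.9 kcal/mol reaction energy between the separate, relaxed molecules of the two sides, in enthalpy at ωB97M-V/def2-TZVP//B3LYP-D3(BJ)/def2-SVP in the gas phase. The cost of the climb can be split between the partners and their contact. The 27.5 kcal/mol of electronic energy to distort partner A, the 19.1 kcal/mol of electronic energy to distort partner B and the electronic interaction energy of -32.8 kcal/mol between them add up to the barrier of 13.8 kcal/mol in electronic energy above the separated molecules at B3LYP-D3(BJ)/def2-SVP in the gas phase. The climb in the home setting comes out as a barrier of 16.6 kcal/mol above the separated molecules, in enthalpy at ωB97M-V/def2-TZVP//B3LYP-D3(BJ)/def2-SVP in the gas phase. The blind forecast of 24.0 kcal/mol for the barrier in enthalpy above the separated molecules at ωB97M-V/def2-TZVP//B3LYP-D3(BJ)/def2-SVP in the gas phase lies 7.4 kcal/mol over the calculated value.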